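How far along is each changing bond of this step when the path crosses its saddle point? The step is `c1cncc(C[C:5]#[CH:2])c1.C[S:9][OH:7]>>C[S@:9]([C:5](Cc1cccnc1)=[CH2:2])=[O:7]`. The step drawn here, read from left to right, is a syn addition of a sulfenic acid to an alkyne over five centres, giving the vinyl sulfoxide. Partner A is `[CH:2]#[C:5]Cc1cccnc1`, which bears C2 and C5, and partner B is `C[S:9][OH:7]`, which bears O7, H7 and S9.

In partner A, C2 is the terminal carbon of the triple bond and carries its own hydrogen, while C5 carries a methylene group bonded to a pyridine ring. In partner B, S9 holds a methyl group and O7, and O7 holds H7. Reading across the arrow, C5-S9 and C2-H7 form and O7-H7 breaks. The bond C2-C5, drawn triple in partner A, is drawn double in the product, and O7-S9 goes from single to double.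

Do these changes belong to a single passage, or does an intermediate divide them? The path runs in one stage, and the optimised saddle point carries a single imaginary frequency of 840i cm-1. Which bonds stretch in that mode? C2-H7 makes up 55% of the stretching of the three forming and breaking bonds in the imaginary mode, and O7-H7 makes up 44% of the stretching of the three forming and breaking bonds in the imaginary mode. For the remaining bond, C5-S9 makes up 1% of the stretching of the three forming and breaking bonds in the imaginary mode.

What does the geometry look like at this point? The structure has lengths of 1.45 Å for C2-H7 and 2.37 Å for C5-S9 and 1.16 Å for O7-H7 at the transition state. For scale, the ends of the path have O7-H7 measuring 0.98 Å at the reactant end of the path, C2-H7 measuring 1.09 Å at the product end of the path and C5-S9 measuring 1.84 Å.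

How far has each bond come in electronic terms? Here the bond orders are of Wiberg's kind, in the IAO basis and the charges are IAO charges, at B3LYP-D3(BJ)/def2-SVP. C2-H7 has made 38% of its change in bond order at the transition state, C5-S9 has made 46% of its change in bond order, and O7-H7 has made 38% of its change in bond order. What of the hydrogen in transit? O7-H7 and C2-H7 are about equally far along at the transition state, and along the path O7-H7 and C2-H7 change together. Across the three bonds, the saddle point has a synchronicity of 0.93 at the transition state, and the transition state is central.

Where does electron density move? The reactant end has a charge of 0.32 e on S9 at the reactant end of the path and a charge of -0.25 e on C2, and the saddle point has a charge of 0.62 e on S9 at the transition state and a charge of -0.36 e on C2.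

The energies come next. For these, unless the sentence names something else, read every energy as free energy (low modes after Grimme, 1 M) at ωB97M-V/def2-TZVP on geometries from B3LYP-D3(BJ)/def2-SVP in the gas phase and every barrier as measured from the complex of the two partners. Which pair of frontier orbitals lies closer? The gap from the HOMO of partner A to the LUMO of partner B at B3LYP-D3(BJ)/def2-SVP, 6.9 eV, is larger than the gap from the HOMO of partner B to the LUMO of partner A at B3LYP-D3(BJ)/def2-SVP, 5.2 eV. What does it cost to bend each partner into shape? The electronic distortion energy of partner A at B3LYP-D3(BJ)/def2-SVP in the gas phase, 21.0 kcal/mol, is larger than that of partner B, 18.2 kcal/mol. Against this stands an electronic interaction energy of -34.8 kcal/mol between the two distorted partners at the transition state at B3LYP-D3(BJ)/def2-SVP in the gas phase.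

How high is the step? The calculation gives a barrier that comes to 18.5 kcal/mol in free energy (low modes after Grimme, 1 M) above the complex of the two partners at ωB97M-V/def2-TZVP//B3LYP-D3(BJ)/def2-SVP in the gas phase. Where does the step end? The path closes with a -19.8 kcal/mol reaction energy in free energy (low modes after Grimme, 1 M) between the minima at the two ends of the path at ωB97M-V/def2-TZVP//B3LYP-D3(BJ)/def2-SVP in the gas phase.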